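`N#C[C:4]1=[C:3](Oc2ccccc2)[C@@H:6]2O[C@H:8]1[CH:9]=[CH:7]2>>N#C[c:4]1[c:3](Oc2ccccc2)[cH:6]o[cH:8]1.[CH:7]#[CH:9]`

`N#C[C:4]1=[C:3](c2ccccc2F)[C@H:6]2O[C@@H:8]1[CH:9]=[CH:7]2>>N#C[c:4]1[c:3](-c2ccccc2F)[cH:6]o[cH:8]1.[CH:7]#[CH:9]`

Each of the two reactions drawn here, read from left to right, is a retro-Diels-Alder loss of an alkyne from a 7-oxanorbornadiene to a furan.

What stays the same in both reactions is the bicyclic frame and its bond changes. Each reactant is a six-membered carbon ring spanned by one oxygen bridge, and it holds two ring double bonds. In the phenoxy member and the 2-fluorophenyl member alike, C3 and C4 share one double bond, C7 and C9 share the other, and the cyano group stands on C4. C6 and C8 are the bridgeheads, joined through the oxygen. Two bonds break, C6-C7 and C8-C9, and the drawing shows no bond forming between atoms that were apart. Within the remaining ring, C6-C3 rises to a double bond, C4-C8 rises to a double bond, and C3-C4 drops to a single bond. C9-C7 becomes the triple bond of ethyne, the one product that holds C7 and C9. The other product is a furan, a five-membered ring of one oxygen and four carbons. In it, C6 and C8 flank the oxygen, and C3 and C4 keep their substituents. The one group that is changed stands on C3. The phenoxy member has a phenyl ring joined through an ether oxygen; the 2-fluorophenyl member has a benzene ring joined directly through carbon, with fluorine on the ring carbon next to that link. C3 carries neither breaking bond, and it is directly bonded to C6, which loses C6-C7.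

The barriers are told in electronic energy, in the gas phase; the zero of both barriers is the reactant at its lowest located minimum; the energies at both levels rest on the geometries optimised at B3LYP-D3(BJ)/def2-SVP; two barriers that lie 1.0 kcal/mol or less apart count as too close to call.

At B3LYP-D3(BJ)/def2-SVP the calculation gives 40.8 kcal/mol for the phenoxy member and 39.1 kcal/mol for the 2-fluorophenyl member; the gap is 1.7 kcal/mol, and the lower barrier is the 2-fluorophenyl member's.

The phenoxy member's barrier stands at 46.1 kcal/mol and the 2-fluorophenyl member's at 43.1 kcal/mol at ωB97M-V/def2-TZVP; the 2-fluorophenyl member's is the lower by 3.0 kcal/mol.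

The phenoxy member's barrier moves by +5.3 kcal/mol from B3LYP-D3(BJ)/def2-SVP to ωB97M-V/def2-TZVP, the 2-fluorophenyl member's by +4.0 kcal/mol; the 2-fluorophenyl member's barrier less the phenoxy member's makes a gap of -1.7 kcal/mol before the change and of -3.0 kcal/mol after, a move of 1.3 kcal/mol.

Taking the counted pairs of the class together, 202 pairs of 157 reactions, the median size of a barrier's move is 5.6 kcal/mol, that of a gap's move 0.4 kcal/mol; 0.9 kcal/mol or less holds for eight of ten gaps; among the 95 pairs with a called gap at B3LYP-D3(BJ)/def2-SVP the order is the same at ωB97M-V/def2-TZVP for 73, the other way round for none and too close to call for 22; this pair is one of those counted.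

For a further pair of this class, the gap at B3LYP-D3(BJ)/def2-SVP carries over to ωB97M-V/def2-TZVP as it is, within 0.9 kcal/mol in eight cases of ten; the barriers themselves move at least twice as far: 5.6 kcal/mol in the median against 0.4 kcal/mol; how true either level is lies outside these numbers.

Worked on this pair: a move of 1.3 kcal/mol, beyond the 0.9 kcal/mol that eight of ten keep; and the order stands: the lower barrier is the 2-fluorophenyl member's at B3LYP-D3(BJ)/def2-SVP and at ωB97M-V/def2-TZVP.

How often such an estimate holds was counted on some computed cases of the class; for further cases it may hold less often.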